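Looking at `CC(=C/N)/C(C)=C(\C)N` next to `CC1=C(C)[C@@](C)(N)[C@H]1N`, the forecaster thought at once of a four-electron ring closure of an open diene. Let us put the labelled reaction on the board so that we all use the same names: `C[C:8](=[CH:2]/N)/[C:9](C)=[C:3](\C)N>>C[C:8]1=[C:9](C)[C@@:3](C)(N)[C@H:2]1N`.

What can we read off the drawing ourselves? C2 and C3 are the two ends of the four-carbon chain. C2 bears a hydrogen and an amino group. C3 bears a methyl group and an amino group. C8 and C9 are the inner carbons, each with a methyl group. Between reactant and product, C3-C2 forms. C9-C3 drops to a single bond, and so does C8-C2, while C9-C8 rises to a double bond. The reacting atoms make a ring of four.

Now the forecaster's argument. The forecaster reasoned that the two amino groups are conjugated with the diene in the reactant, and that this stabilisation would be given up once the chain ends become saturated. It reasoned that closing a conjugated diene to a small ring should cost energy in any case. The forecaster concluded that both effects should push up the product, and that they should push up the transition state along with it. The methyl groups on the inner carbons were expected to matter little to the barrier. From a product expected to lie above the reactant, the forecaster inferred that the transition state would look like the product, and that the new bond should therefore be rather short there.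

We turn to the saddle point itself, beginning with its geometry. The calculation gives a C3-C2 distance of 2.24 Å at the transition state. Before we quote any bond order, a word on definitions: the bond orders are of Wiberg's kind, in the IAO basis and the charges are IAO charges, at B3LYP-D3(BJ)/def2-SVP on the data set's geometries. For the new bond the calculation gives a C3-C2 bond order of 0.41 at the transition state, and C3-C2 stands at 44% of its change in bond order. Around the rest of the ring we find a C9-C3 bond order of 1.23, a C9-C8 bond order of 1.51 and a C8-C2 bond order of 1.27. On the two chain ends the calculation puts a charge of 0.12 e on C3 and a charge of -0.07 e on C2.

Next we need energies, and for those a convention: energies are given in electronic energy at B3LYP-D3/TZVP in the gas phase, unless something else is named, and a barrier is counted from the reactant as the data set optimised it on its own. The energies are the RGD1 data set's own, at B3LYP-D3/TZVP; the set assigned the saddle point to this reaction with a trained classifier and reports no path followed from it at a DFT level; bond orders and charges are ours, at B3LYP-D3(BJ)/def2-SVP on the data set's geometries. For the closure the calculation gives a barrier in electronic energy at B3LYP-D3/TZVP in the gas phase (above the reactant as the data set optimised it on its own) that comes to 44.0 kcal/mol. Across the whole step it gives a reaction energy of 13.2 kcal/mol in electronic energy at B3LYP-D3/TZVP in the gas phase (between the molecules of the two sides, each as the data set optimised it on its own). For the way back, the opening of the ring, it gives a 30.8 kcal/mol reverse barrier in electronic energy at B3LYP-D3/TZVP in the gas phase (above the product as the data set optimised it on its own).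

Now we go through the items one at a time. On the barrier: the blind forecast of 42.0 kcal/mol for the barrier in electronic energy at B3LYP-D3/TZVP in the gas phase (above the reactant as the data set optimised it on its own) was 2.0 kcal/mol too low, which counts as a hit. On the new bond: the blind forecast of 2.12 Å for C3-C2 at the transition state was 0.12 Å too short, which counts as a hit. On the position of the saddle point: the blind forecast that the transition state would be late does not hold: the saddle point is central.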